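What happens to the atoms in this step, and how far can a barrier from one kind of calculation be carried over to a next step of its kind?

Take the reaction as drawn, and look at the groups on and next to the reacting atoms: `C/[C:6](N)=[NH+:2]/[C-:1](C)O.[CH4:8]>>C[CH:6](N)[NH:2][C:1](C)(O)[CH3:8]`. Sorted by what happens to the bonds, this step stands with steps that start from two molecules, from a public data set, recomputed alike, in which likewise a carbon-carbon bond forms, a carbon-hydrogen bond forms, a carbon-hydrogen bond breaks and a carbon-nitrogen double bond becomes a single bond. The sorting looks at the changing bonds and at which of them share an atom, at nothing beyond in the molecules; the members hold up to 10 non-hydrogen atoms.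

The backbone of the first molecule runs from C6 through N2 to C1. C6 carries a methyl group and an amino group, and a double bond joins it to N2 as drawn. N2 carries one hydrogen and the formal positive charge. On the other side of N2, C1 carries a methyl group, a hydroxyl group and the formal negative charge, and the molecule as a whole is neutral. The second molecule is methane: C8 is its carbon and H8 one of its four hydrogens.

C8-H8 breaks, and both parts of the methane find new partners on the first molecule. C8, with its three other hydrogens, binds to C1, and C1-C8 forms as a new bond. H8 binds to C6, and C6-H8 forms as a new bond. In the product, which has no formal charges, C1 bears two methyl groups, the hydroxyl group and N2, while C6 bears the former H8, its methyl and amino groups and a single bond to N2.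

The geometries come from B3LYP-D3(BJ)/def2-SVP; the barriers, electronic energies in the gas phase, count from the separated molecules. Between B3LYP/def2-SVP and B3LYP-D3(BJ)/def2-SVP this step's barrier moves by -5.2 kcal/mol: from 33.0 kcal/mol to 27.8 kcal/mol. Over 78 steps of the class, computed alike, that change has a median of -5.6 kcal/mol; its middle eight tenths run from -7.5 kcal/mol to -4.2 kcal/mol: this step lies inside that span. What to allow for on a next step of this class computed alike: 1.9 kcal/mol around the barrier at B3LYP/def2-SVP with the class's median added, as in eight of ten or more of these steps. Left as it stands, this step's 33.0 kcal/mol at B3LYP/def2-SVP lies 5.2 kcal/mol from its barrier at B3LYP-D3(BJ)/def2-SVP; the sum with the median, 27.4 kcal/mol, is 0.4 kcal/mol off, within the allowance. The 78 steps counted include this step.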